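In `N#Cc1ccc(C[CH2:5][C:2](=O)[CH:1]=[N+:7]=[N-:8])cc1>>N#Cc1ccc(C[CH2:5][CH:1]=[C:2]=O)cc1.[N:7]#[N:8]`, C5-C1 forms, C5-C2 breaks and C1-N7 breaks. The step drawn here, read from left to right, is a Wolff rearrangement.

The reactant `N#Cc1ccc(C[CH2:5][C:2](=O)[CH:1]=[N+:7]=[N-:8])cc1` is a neutral molecule in which a chain of two methylene groups joins a benzene ring to a carbonyl carbon, and the ring carries a cyano group para to that chain. C5 is the methylene carbon bonded to the carbonyl carbon; it bears two hydrogens, and its other carbon neighbour is the unlabelled benzylic methylene group. C2 is the carbonyl carbon, bonded to oxygen, to C5 and to C1. C1 bears one hydrogen and, as drawn, a double bond to N7. N7 carries a formal positive charge, and the terminal nitrogen N8 a formal negative charge. The reacting atoms thus form a diazo ketone unit on the end of the chain.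

In the step, C5 leaves C2 and becomes bonded to C1, the carbon that gives up N7. C2-C1 rises to a double bond, and N7-N8 rises to a triple bond. The two nitrogens depart as dinitrogen `N#N`, and the formal charges are gone from both products. The other product is the ketene `N#Cc1ccc(C[CH2:5][CH:1]=[C:2]=O)cc1`, whose new feature is the cumulated unit of C1 and C2: C2 now bears only oxygen and C1, and C1 bears hydrogen and C5. The benzene ring, the cyano group and the benzylic methylene group are drawn alike on both sides.

Barriers from the reactant at its lowest located minimum, in electronic energy, in the gas phase, on geometries optimised at B3LYP-D3(BJ)/def2-SVP. 43.9 kcal/mol at B3LYP-D3(BJ)/def2-SVP, 38.0 kcal/mol at B3LYP-D3(BJ)/def2-TZVP: this step's barrier moves by -5.9 kcal/mol between the two. Over 97 steps of the class, computed alike, that change has a median of -5.7 kcal/mol; its middle eight tenths run from -6.3 kcal/mol to -4.9 kcal/mol: this step lies inside that span. For a next step of this class computed alike: add the class's median to the barrier at B3LYP-D3(BJ)/def2-SVP and allow for 0.8 kcal/mol: so near the sum came to the barrier at B3LYP-D3(BJ)/def2-TZVP in eight of ten or more of these steps. For this step the sum is 38.2 kcal/mol and the barrier at B3LYP-D3(BJ)/def2-TZVP 38.0 kcal/mol: 0.2 kcal/mol apart, within the allowance.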